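Student: How do I read this step from the drawn structures alone?

Tutor: Do the two new bonds on the alkyne grow at one pace? Start with the drawing: `Fc1cc(F)cc([C:5]#[CH:2])c1.Cl[B:6](Cl)[Cl:9]>>Fc1cc(F)cc(/[C:5](=[CH:2]/[B:6](Cl)Cl)[Cl:9])c1`. The step drawn here, read from left to right, is a haloboration of an alkyne, boron and the halogen adding to one side over four centres. Partner A is `[CH:2]#[C:5]c1cc(F)cc(F)c1`, which bears C2 and C5, and partner B is `Cl[B:6](Cl)[Cl:9]`, which bears B6 and Cl9.

Now read the atoms. C5 bears the ring with its two fluorines, and C2 bears one hydrogen. B6 bears three chlorines, and Cl9 is the one that moves to C5. C2-B6 and C5-Cl9 are the new bonds, and B6-Cl9 breaks. The triple bond C2-C5 is a double bond in the product. That leaves some open questions. Does B6 reach C2 while Cl9 stays on boron? How far has Cl9 travelled toward C5 at the saddle point? Which partner gives up charge, and what does it cost to bend each partner into shape?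

Take the geometry next. The optimised saddle point has lengths of 1.63 Å for C2-B6 and 2.42 Å for C5-Cl9 and 1.99 Å for B6-Cl9 at the transition state. For scale, the path starts from B6-Cl9 at 1.75 Å at the reactant end of the path and ends with C2-B6 at 1.54 Å at the product end of the path and C5-Cl9 at 1.74 Å. In the imaginary direction, the calculation finds a single imaginary frequency of 244i cm-1, and C5-Cl9 makes up 81% of the stretching of the three forming and breaking bonds in the imaginary mode.

To compare the bonds, we need a common measure: charges are IAO charges and bond orders are Wiberg bond orders in the IAO basis, at B3LYP-D3(BJ)/def2-SVP. C2-B6 is further along than C5-Cl9 at the transition state, because the bond order of C2-B6 at the transition state, 0.79, is larger than that of C5-Cl9, 0.29. C2-B6 stands at 73% of its change in bond order at the transition state, and C5-Cl9 stands at 27% of its change in bond order. B6-Cl9 stands at 40% of its change in bond order, and on average the three forming and breaking bonds stand at 47% of their change in bond order. The saddle point is central.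

Which way does the charge run? Partner A has given up 0.36 e of charge at the transition state, and partner B has taken up 0.36 e of charge at the transition state. C5 carries -0.03 e on C5 at the reactant end of the path and 0.18 e on C5 at the transition state.

Now we turn to the energies, and here the level is ωB97M-V/def2-TZVP//B3LYP-D3(BJ)/def2-SVP in the gas phase, energies are told in electronic energy and a barrier is measured from the separated molecules, save where something else is named. What does the bending cost? The electronic distortion energy of partner B at B3LYP-D3(BJ)/def2-SVP in the gas phase, 33.5 kcal/mol, is larger than that of partner A, 21.4 kcal/mol. Against that cost stands an electronic interaction energy of -45.4 kcal/mol between the two distorted partners at the transition state at B3LYP-D3(BJ)/def2-SVP in the gas phase.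

How high is the step? The calculation gives a barrier of 14.4 kcal/mol at ωB97M-V/def2-TZVP//B3LYP-D3(BJ)/def2-SVP in the gas phase, in electronic energy, above the separated molecules. And where does it end? The step closes with a reaction energy of -17.8 kcal/mol at ωB97M-V/def2-TZVP//B3LYP-D3(BJ)/def2-SVP in the gas phase, in electronic energy, between the separate, relaxed molecules of the two sides.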